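The groups beside each moving bond come first, in molecule A, `[c:9]1([c:8]([n:1]c(cc1)NCCNc1nc(N)c([N+]([O-])=O)cc1)-[c:5]1[cH:4]ccc[c:3]1[C:2](F)(F)F)[N:7]1C(=O)CN(CC1)C`, and in molecule B, `F[C:10](F)(F)[c:16]1ccc[cH:12][c:11]1-[c:13]1[c:17](sc(-c2nc(ncc2)N)[n:14]1)[C:18](=O)N`. Next to the axis of molecule A, N1 is bare, C9 bears a nitrogen substituent, C4 bears a hydrogen and C3 bears a trifluoromethyl group. Next to the axis of molecule B, C16 bears a trifluoromethyl group, C12 bears a hydrogen, C17 bears an acyl carbon and N14 is bare. OrbMol v2 (a neural network potential) produced the energies and geometries. From the drawings, each moving bond is a single bond joining a benzene ring to a nitrogen-containing aromatic ring, and the two share a bare ring nitrogen on one side and a hydrogen and trifluoromethyl pair on the other. They differ in the nitrogen-containing ring, a pyridine in molecule A and a thiazole in molecule B, and in the remaining neighbour, the nitrogen of a piperazinone ring against the carbon of a primary amide. Each shows a biaryl-type turn through the plane.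

Molecule A is taken first. N7 is the piperazinone nitrogen bonded to C9, and H4 is the hydrogen on C4. At the top C9 of molecule A faces C4 and N1 faces C3, and on the edge where C9 of molecule A faces C4, the closest contact at the top is N7···H4 at 2.12 Å. The twist of one ring against the other of molecule A is about 70° at the outset, 2° at the top and about 60° at the finish. C3-C2 of molecule A turns as well on the way. The potential stands in for ωB97M-V with def2-TZVPD.

Molecule B is taken next. Its sulfur is bonded to C17, outside the ring positions flanking the moving bond, and C18 is the amide carbon. At the top C17 of molecule B faces C12 and N14 faces C16, and on the edge where C17 of molecule B faces C12, the closest contact at the top is C18···H12 at 2.24 Å. The angle between the two ring planes of molecule B reads 1° at the top, against about 65° at the outset and about 65° at the finish. One way over the top was found for each molecule, and more may exist. A turn about C18-C17 of molecule B comes with the motion, and C16-C10 of molecule B turns as well on the way.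

The energies complete the answer. Values are gas-phase electronic energy, counted from the starting minimum. The computation gives a 15.1 kcal/mol barrier for molecule A and a barrier of 8.0 kcal/mol for molecule B. A single starting conformer stands behind each barrier. The second minimum of molecule A sits 4.5 kcal/mol above the first, and end minus start of molecule B is 0.5 kcal/mol, too little to call one the lower. The barrier of molecule A is 7.1 kcal/mol higher than that of molecule B. Molecule A also carries an ethylene diamine chain ending in a nitro-substituted aminopyridine, and molecule B carries an aminopyrimidine on its thiazole. The molecules differ in more than the groups beside the axis.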